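Which bonds have to be made and broken in `[BH3-:7][NH3+:9].c1ccc(/[CH:1]=[N:4]/c2ccoc2)cc1>>[BH2:7][NH2:9].c1ccc([CH2:1][NH:4]c2ccoc2)cc1`? H9-N4 and H7-C1 form, H9-N9 and B7-H7 break: two bonds form and two break.

What does each reactant bring to these changes? `[BH3-:7][NH3+:9]` is a boron atom joined to a nitrogen atom, with three hydrogens on each. The boron carries a formal minus charge and the nitrogen a formal plus charge. H7 is one of the three hydrogens on B7, and H9 is one of the three hydrogens on N9. `[CH:1](=[N:4]\c1ccoc1)/c1ccccc1` is an imine. Its C1 carries one hydrogen and a phenyl ring and is double-bonded to N4, and N4 carries a furan ring. That furan ring has five ring atoms, one of them oxygen, and one ring carbon stands between the oxygen and the carbon that bears the nitrogen.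

Where does each hydrogen end up? H7 leaves B7 and ends on C1, while H9 leaves N9 and ends on N4. The boron and the nitrogen that give up these hydrogens are neighbours, and so are the carbon and the nitrogen that take them up. C1-N4 drops to a single bond in the same step.

What stands at the end of the step? `c1ccc([CH2:1][NH:4]c2ccoc2)cc1` is an amine: C1 now carries two hydrogens and the phenyl ring, and N4 carries the former H9 and the furan ring. Neither ring has a bond on the list of changes. `[BH2:7][NH2:9]` keeps two hydrogens on B7 and two on N9, and both atoms are drawn with no formal charge.

No structure was relaxed in a solvent: each number there rests on single points at the gas-phase geometries and is set against the gas phase; energies are electronic, at B3LYP-D3(BJ)/def2-SVP, the barrier counted from the complex of the two partners; 0.5 kcal/mol or less counts as about the same. The calculation gives this step a barrier of 17.1 kcal/mol in the gas phase.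

For acetonitrile, the conductor-like model raises the barrier by 4.3 kcal/mol; SMD raises it by 5.3 kcal/mol. For toluene, the conductor-like model raises the barrier by 2.4 kcal/mol; SMD raises it by 2.6 kcal/mol. In the conductor-like model the barrier comes out 1.9 kcal/mol higher in acetonitrile than in toluene.

The charges are IAO charges. The named atoms are B7, N9, H7 and H9 of `[BH3-:7][NH3+:9]` and C1 and N4 of `[CH:1](=[N:4]\c1ccoc1)/c1ccccc1`, and at them H9-N4 and H7-C1 form, H9-N9 and B7-H7 break, and C1-N4 drops to a single bond. At the transition state the named atoms bear about as much charge, signs aside, as at the reactant end of the path. Take 100 steps computed alike whose named atoms bear about as much charge, signs aside, at the transition state: acetonitrile in the conductor-like model lowers the barrier in 51 of them, leaves it about the same in 33 and raises it in 16; this step is among the 16 with the higher barrier; in SMD acetonitrile raises this step's barrier.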